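Bonds to break in `C[n:4]1[n:7][n:2][c:9](-c2ccc(-c3cc(F)cc(F)c3)o2)[n:8]1>>C[N-:4][N+:8]#[C:9]c1ccc(-c2cc(F)cc(F)c2)o1.[N:7]#[N:2]`: C9-N2 and N4-N7. That line is the 3,5-difluorophenyl member, and the same two bonds break in all ten members of this series. No bond forms between atoms that start out unbonded.

Every reactant carries a five-membered ring of four nitrogens and one carbon, with a methyl group on one of the nitrogens. Going round it by labels: N4 bears the methyl group and is bonded to N7 and N8, N7 is bonded to N2, N2 to C9, and C9 back to N8. C9 also bears a furan ring. With C9-N2 and N4-N7 broken, N7 and N2 leave as molecular nitrogen. What stays behind is the open chain of methyl, N4, N8 and C9, drawn with a negative charge on N4, a positive charge on N8 and a triple bond between N8 and C9, and the furan is still attached at C9.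

Questions for this ring opening: how high is the barrier, how much does it shift from member to member, and what else shifts along with it?

Now what differs. The furan oxygen is bonded to two ring carbons: one bears C9, the other bears the varied group. So the varied group never touches the nitrogen ring; the furan stands between it and C9. Everything in the nitrogen ring is drawn alike in all ten.

Sorting by the atom that joins the varied group to the furan gives four sets. Six members join through a carbon of a phenyl ring. Of these, the 3,5-difluorophenyl, 3-cyanophenyl and 3-nitrophenyl rings carry their substituents at meta positions, and the 4-fluorophenyl, 4-bromophenyl and 4-nitrophenyl rings carry theirs at the para position. Two members join through oxygen: phenoxy, `Cn1nnc(-c2ccc(Oc3ccccc3)o2)n1`, and isopropoxy, `CC(C)Oc1ccc(-c2nnn(C)n2)o1`. Benzyl, `Cn1nnc(-c2ccc(Cc3ccccc3)o2)n1`, joins through a methylene carbon. Dimethylcarbamoyl, `CN(C)C(=O)c1ccc(-c2nnn(C)n2)o1`, joins through a carbonyl carbon. Does the joining atom matter for the barrier? Does meta against para?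

Before any number: what follows is electronic energy at ωB97M-V/def2-TZVP on geometries from B3LYP-D3(BJ)/def2-SVP in the gas phase wherever nothing else is named, with each barrier counted from the minimum at the reactant end of the path.

Setting a meta-substituted ring beside an oxygen link, the calculation finds that the barrier in electronic energy above the minimum at the reactant end of the path at ωB97M-V/def2-TZVP//B3LYP-D3(BJ)/def2-SVP in the gas phase for the 3,5-difluorophenyl member, 51.9 kcal/mol, and that for the phenoxy member, 51.1 kcal/mol, are about the same. Now a meta ring beside a para ring: the barrier in electronic energy above the minimum at the reactant end of the path at ωB97M-V/def2-TZVP//B3LYP-D3(BJ)/def2-SVP in the gas phase for the 3-cyanophenyl member, 52.1 kcal/mol, and that for the 4-fluorophenyl member, 51.4 kcal/mol, are about the same. Two para rings side by side: the barrier in electronic energy above the minimum at the reactant end of the path at ωB97M-V/def2-TZVP//B3LYP-D3(BJ)/def2-SVP in the gas phase for the 4-bromophenyl member, 51.6 kcal/mol, and that for the 4-nitrophenyl member, 52.2 kcal/mol, are about the same. For a meta ring and the methylene link, the computed result is that the barrier in electronic energy above the minimum at the reactant end of the path at ωB97M-V/def2-TZVP//B3LYP-D3(BJ)/def2-SVP in the gas phase for the 3-nitrophenyl member, 51.9 kcal/mol, is higher than that for the benzyl member, 50.8 kcal/mol. The carbonyl link and the second oxygen link make the remaining pair: the barrier in electronic energy above the minimum at the reactant end of the path at ωB97M-V/def2-TZVP//B3LYP-D3(BJ)/def2-SVP in the gas phase for the dimethylcarbamoyl member, 52.0 kcal/mol, is higher than that for the isopropoxy member, 49.8 kcal/mol.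

Across all ten, the spread comes out as a range of 2.4 kcal/mol between the lowest and the highest value of the barrier in electronic energy above the minimum at the reactant end of the path at ωB97M-V/def2-TZVP//B3LYP-D3(BJ)/def2-SVP in the gas phase in the series. Alongside it stands a range of 1.5 kcal/mol between the lowest and the highest value of the barrier in electronic energy above the minimum at the reactant end of the path at B3LYP-D3(BJ)/def2-SVP in the gas phase in the series.

What else goes from member to member? One quantity at a time, and from here on I take the same two members each time, isopropoxy and 4-nitrophenyl, one with an oxygen link and one with a para ring.

Reaction energy comes next. The calculation has a reaction energy for the isopropoxy member of 22.3 kcal/mol in electronic energy between the minima at the two ends of the path at ωB97M-V/def2-TZVP//B3LYP-D3(BJ)/def2-SVP in the gas phase. Its partner in these notes is a reaction energy for the 4-nitrophenyl member of 24.3 kcal/mol in electronic energy between the minima at the two ends of the path at ωB97M-V/def2-TZVP//B3LYP-D3(BJ)/def2-SVP in the gas phase.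

Then the two breaking bonds: how far have they come at the saddle point? For reading these numbers later: the bond orders are of Wiberg's kind, in the IAO basis and the charges are IAO charges, at B3LYP-D3(BJ)/def2-SVP. As for the position of the saddle point on the path, the transition state is late in all ten members. Now the isopropoxy case: C9-N2 has covered 58% of the way to its product bond order at the transition state of the isopropoxy member, and N4-N7 has covered 70% of the way to its product bond order. Now the 4-nitrophenyl case: C9-N2 has covered 61% of the way to its product bond order at the transition state of the 4-nitrophenyl member, and N4-N7 has covered 74% of the way to its product bond order.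

Then the charge on N2, the nitrogen bonded to C9 in the reactant, for the same two members: the calculation shows N2 with a charge of -0.08 e at the transition state of the isopropoxy member, and beside it N2 with a charge of -0.06 e at the transition state of the 4-nitrophenyl member.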